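Let us put the two partners on the board and read what sits where. The first is `[H]/[N:5]=[CH:8]/[CH2:3][CH3:2]`: an imine whose nitrogen N5 carries one hydrogen, whose carbon C8 carries one hydrogen and the methylene C3, and C3 in turn carries the methyl C2. The second is `C[C-:7]=[NH2+:6]`: a carbon C7 drawn with a negative formal charge, bearing a methyl group, doubly bonded to a nitrogen N6 drawn with a positive formal charge and two hydrogens, one of them H6. The product is `[H]/[N:6]=[C:7](\C)[CH2:3][CH:8]([NH2:5])[CH3:2]`.

Now we compare the connections. In the product C3 is joined to C7, so the bond C3-C7 forms. The methyl C2 is no longer on C3; it sits on C8. That means C3-C2 breaks and C8-C2 forms, a methyl shift between neighbouring carbons. H6 has left N6 and sits on N5, so N6-H6 breaks and N5-H6 forms. The bond C8-N5, drawn double in the imine, drops to a single bond, and N5 ends as an amino nitrogen. N6 keeps one hydrogen and remains doubly bonded to C7.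

That leaves us with open questions. Where on the path does the transition state lie? How high is it? Do the carbon bonds and the two bonds to H6 change in one go, or in sequence?

Two conventions, and then we walk the path: bond orders are Wiberg bond orders in the IAO basis, and energies are given in electronic energy at B3LYP-D3(BJ)/def2-SVP in the gas phase, unless something else is named, and a barrier is counted from the complex of the two partners.

We begin near the reactant end and look at how the methyl C2 stands between C3 and C8, and at where H6 sits between the two nitrogens. In the calculation, 4% into the stretch of the path in which the bonds change, the electronic energy at B3LYP-D3(BJ)/def2-SVP in the gas phase stands at 42.3 kcal/mol above the complex of the two partners; C3-C7 is 2.39 Å long (bond order 0.09), C8-C2 is 2.32 Å long (0.05), N5-H6 is 1.83 Å long (0.10), C3-C2 is 1.86 Å long (0.81), N6-H6 is 1.04 Å long (0.79).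

Next we ask for the top of the profile. On its position, the transition state comes at 32% of the stretch of the path in which the bonds change. The climb comes out as a 65.7 kcal/mol barrier in electronic energy above the complex of the two partners at B3LYP-D3(BJ)/def2-SVP in the gas phase. A single-point energy on the same geometries gives a 72.4 kcal/mol barrier in electronic energy above the complex of the two partners at ωB97M-V/def2-TZVP//B3LYP-D3(BJ)/def2-SVP in the gas phase.

What about the sequence? For the methyl, the question is whether it lets go of C3 by the time it binds to C8; the computed bond orders say that along the path C3-C2 changes before C8-C2. For the hydrogen against the carbon skeleton, along the path N6-H6 lags behind C3-C2. For the two bonds to H6 themselves, along the path N6-H6 and N5-H6 change together.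

What remains is the product end. There we look at the new carbon-carbon contacts around C3 and C8, and at how H6 stands relative to N6 now that it belongs to N5. The computed path shows that 98% into the stretch of the path in which the bonds change, the electronic energy at B3LYP-D3(BJ)/def2-SVP in the gas phase stands at 22.2 kcal/mol below the complex of the two partners; C3-C7 is 1.53 Å long (bond order 1.00), C8-C2 is 1.73 Å long (0.94), N5-H6 is 1.02 Å long (0.82), C3-C2 is 2.52 Å long (0.01), N6-H6 is 1.78 Å long (0.10).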